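In `C[NH:6][O:8][CH3:1]>>C[NH+:6]([O-:8])[CH3:1]`, the bond to be made is C1-N6 and the bond to be broken is C1-O8. The steps of one class all share one pattern of changing bonds between the same elements; in this step a carbon-nitrogen bond forms and a carbon-oxygen bond breaks; the members are steps that start from one molecule, taken from two public data sets and computed anew. The sorting looks at the changing bonds and at which of them share an atom, at nothing beyond in the molecule; the members hold up to 10 non-hydrogen atoms. The reactant is a hydroxylamine carrying one methyl group on nitrogen and one on oxygen, an open chain of four non-hydrogen atoms with N6 and O8 bonded to each other in the middle. N6 bears a hydrogen, the unlabelled methyl carbon and O8, and it holds a lone pair; O8 bears N6 and C1 and holds two lone pairs; neither carries a formal charge. C1 is the carbon of the methyl group on oxygen: its three hydrogens and O8 fill its four bonds. Two bonds separate C1 from N6 along the chain, with O8 as the atom between them. The product is an amine oxide, an isomer of the reactant: N6, now with four bonds, bears two methyl groups, a hydrogen and O8 and carries a formal positive charge, while O8, bonded to N6 alone, carries a formal negative charge. Both molecules are neutral overall. One level throughout, B3LYP-D3(BJ)/def2-SVP, geometries and harmonic frequencies included; 298.15 K, an ideal gas at 1 atm; in this class one molecule passes through the saddle point; each barrier is taken from the minimum at the reactant end of the path. The Gibbs free energy of activation is the electronic barrier plus the changes in zero-point energy and thermal enthalpy, plus the entropy term, which is minus the temperature times the change in entropy. This step's barrier: 77.2 kcal/mol in electronic energy, 75.7 kcal/mol in free energy; the correction is -1.5 kcal/mol. Over 111 counted steps of the class: a median correction of -1.6 kcal/mol, -2.4 kcal/mol to -0.5 kcal/mol for four in five; this step's correction lies inside that range. A margin of 1.1 kcal/mol around the electronic barrier less 1.6 kcal/mol took in at least four in five of these steps: keep it for a further step. Here: 75.6 kcal/mol with the median correction, 75.7 kcal/mol by the calculation: 0.1 kcal/mol apart, inside the margin.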